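Step to keep straight: `FC(F)(F)[c:2]1nc[cH:7][n:9][n:4]1.Clc1ccccc1C[C:1]#[CH:6]>>FC(F)(F)[c:2]1nc[cH:7][cH:6][c:1]1Cc1ccccc1Cl.[N:9]#[N:4]`. C2-C1 and C7-C6 are the two bonds to make; C2-N4 and N9-C7 are the two to break. In the ring of `FC(F)(F)[c:2]1nc[cH:7][n:9][n:4]1`, C2 carries the trifluoromethyl group and C7 is bonded to N9. C1 and C6 are the two alkyne carbons of `[CH:6]#[C:1]Cc1ccccc1Cl`, and C1 holds the methylene that links to the chlorophenyl ring. N4 and N9 leave as dinitrogen, and what remains is a six-membered ring with one nitrogen.

The step drawn here, read from left to right, is a Diels-Alder reaction of a triazine or pyridazine with an alkyne in which dinitrogen leaves in the same kinetic step. From the saddle point the path followed at this level leads down to the aromatic ring and dinitrogen and passes the bicyclic adduct's geometry without stopping at a minimum.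

Which number do I write down when someone asks for the barrier of this one saddle point? How high is it, counted from where, and with which level and medium?

Baseline for these notes: the level is ωB97M-V/def2-TZVP//B3LYP-D3(BJ)/def2-SVP in the gas phase, the energies are given in electronic energy and a barrier is counted from the separated molecules, unless something else is named. For this saddle point the calculation has a barrier of 22.2 kcal/mol at ωB97M-V/def2-TZVP//B3LYP-D3(BJ)/def2-SVP in the gas phase, in electronic energy, above the separated molecules.

From where is that counted? The separated molecules are one possible zero. The minimum at the reactant end of the path, the complex of the two partners, is another one. Counted from there, the climb comes out as a barrier of 27.3 kcal/mol at ωB97M-V/def2-TZVP//B3LYP-D3(BJ)/def2-SVP in the gas phase, in electronic energy, above the complex of the two partners. How far apart do the two zeros lie at the geometry's own level? Counted from the complex of the two partners the barrier in electronic energy at B3LYP-D3(BJ)/def2-SVP in the gas phase is 7.9 kcal/mol higher than counted from the separated molecules. The depth of the complex is no sharp number here: in a double-zeta basis close partners borrow each other's basis functions, and that lowers both the complex and the transition state by a few kcal/mol against the separated molecules.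

Now hold the structures still and swap only the level. Keeping the structures of the saddle point and of the minima on both sides as B3LYP-D3(BJ)/def2-SVP gave them, the barrier in electronic energy above the separated molecules in the gas phase is 16.7 kcal/mol at B3LYP-D3(BJ)/def2-SVP, 20.1 kcal/mol at M06-2X/6-311+G(d,p), 18.8 kcal/mol at M06-2X/6-31G(d), 23.1 kcal/mol at M06-2X/def2-TZVP and 22.2 kcal/mol at ωB97M-V/def2-TZVP. I also want each of these as a shift against the geometry's own level. To begin with, from B3LYP-D3(BJ)/def2-SVP to M06-2X/6-31G(d)//B3LYP-D3(BJ)/def2-SVP the barrier, counted from the separated molecules, rises by 2.1 kcal/mol; both barriers are in electronic energy in the gas phase. Next, from B3LYP-D3(BJ)/def2-SVP to M06-2X/6-311+G(d,p)//B3LYP-D3(BJ)/def2-SVP the barrier, counted from the separated molecules, rises by 3.4 kcal/mol; both barriers are in electronic energy in the gas phase. Then, from B3LYP-D3(BJ)/def2-SVP to M06-2X/def2-TZVP//B3LYP-D3(BJ)/def2-SVP the barrier, counted from the separated molecules, rises by 6.4 kcal/mol; both barriers are in electronic energy in the gas phase.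

The last thing varied here is the medium. What do the continuum models do to the barrier? For the first solvent, the barrier, counted from the separated molecules, moves by 0.8 kcal/mol on the way from the gas phase into a conductor-like polarizable continuum model of acetonitrile, at B3LYP-D3(BJ)/def2-SVP, in electronic energy: the two values count as about the same. With the second model of that solvent, the barrier, counted from the separated molecules, rises by 1.9 kcal/mol on the way from the gas phase into the SMD (solvation model based on density) continuum model of acetonitrile, at B3LYP-D3(BJ)/def2-SVP, in electronic energy. Turning to the other solvent, the barrier, counted from the separated molecules, moves by 0.6 kcal/mol on the way from the gas phase into a conductor-like polarizable continuum model of toluene, at B3LYP-D3(BJ)/def2-SVP, in electronic energy: the two values count as about the same. With its second model, the barrier, counted from the separated molecules, rises by 2.2 kcal/mol on the way from the gas phase into the SMD (solvation model based on density) continuum model of toluene, at B3LYP-D3(BJ)/def2-SVP, in electronic energy.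

And where does the step lead? The step has a reaction energy of -99.3 kcal/mol at B3LYP-D3(BJ)/def2-SVP in the gas phase, in electronic energy, between the minima at the two ends of the path. It also has a reaction energy of -101.5 kcal/mol at ωB97M-V/def2-TZVP//B3LYP-D3(BJ)/def2-SVP in the gas phase, in electronic energy, between the minima at the two ends of the path.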